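Three bonds have to be made or broken in `N#C[C:4]1([C:2](=[O:7])[N-:5][Br:8])CCC1>>N#C[C:4]1([N:5]=[C:2]=[O:7])CCC1.[Br-:8]`: C4-N5 forms, C4-C2 breaks and N5-Br8 breaks. As drawn, from left to right, this step is a Hofmann rearrangement of an N-haloamide anion to an isocyanate and a halide ion. The reactant `N#C[C:4]1([C:2](=[O:7])[N-:5][Br:8])CCC1` is built on a four-membered carbon ring that carries a cyano group. The ring atom C4 bears that cyano group and the carbonyl carbon C2. C2 is double-bonded to O7 and single-bonded to N5, and N5 holds a formal negative charge and the bromine atom Br8. In the product `N#C[C:4]1([N:5]=[C:2]=[O:7])CCC1`, C4 is bonded to N5, and C2 stands between N5 and O7 with a double bond to each; C2-N5 rises to a double bond. Br8 leaves as the ion `[Br-:8]`, and the formal negative charge passes from N5 to Br8. The cyano group and the ring atoms other than C4 keep their bonds as drawn.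

Read from the drawing, N5 must take on C4 and give up Br8, and C4 must give up C2 as it takes on N5. The forming bond C4-N5 thus shares one atom with each breaking bond. The drawing leaves open how far each bond has come at any place on the path.

Energies and bond orders now enter the account. Unless the sentence names something else, read every energy as electronic energy at B3LYP-D3(BJ)/ma-def2-SVP (with p functions on hydrogen) in a conductor-like polarizable continuum model of water and every barrier as measured from the minimum at the reactant end of the path; the geometries were optimised in that medium too. Bond orders are Wiberg bond orders in the IAO basis.

Where on the way from the reactant end does the transition state lie? The transition state is reached at 39% of the stretch of the path in which the bonds change. And how far have the forming and breaking bonds come there? At the transition state the three forming and breaking bonds stand, on average, at 47% of their change in bond order; under 40% counts as early and over 60% as late, so it is central; the per cent of the stretch measures something else, the place on the way. At the saddle point the atoms to look at are C4, C2, N5 and Br8. In the calculation, the point at 39% of the stretch of the path in which the bonds change has an electronic energy at B3LYP-D3(BJ)/ma-def2-SVP (with p functions on hydrogen) in a conductor-like polarizable continuum model of water of 20.3 kcal/mol above the minimum at the reactant end of the path, with 2.15 Å for C4-N5 (bond order 0.24), 1.89 Å for C4-C2 (0.42), 2.55 Å for N5-Br8 (0.33). How high is that saddle point? The calculation gives a 20.3 kcal/mol barrier above the minimum at the reactant end of the path, in electronic energy at B3LYP-D3(BJ)/ma-def2-SVP (with p functions on hydrogen) in a conductor-like polarizable continuum model of water. Beside it stands a 25.9 kcal/mol barrier above the minimum at the reactant end of the path, in electronic energy at ωB97M-V/def2-TZVP//B3LYP-D3(BJ)/ma-def2-SVP (with p functions on hydrogen) in a conductor-like polarizable continuum model of water. How does the forming bond C4-N5 stand there against the two breaking bonds? At the transition state, C4-C2 is further along than C4-N5, and at the transition state, N5-Br8 is further along than C4-N5.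

Along the path the bonds change in one stage. Do the bonds change together or one after the other? Along the path C4-C2 changes before C4-N5, and along the path C4-N5 lags behind N5-Br8. Where on the stretch does each bond reach its midpoint? N5-Br8 is half changed at 32% of the stretch of the path in which the bonds change, C4-C2 is half changed at 38% of that stretch and C4-N5 is half changed at 61% of that stretch.

Then the bond to look at is C4-N5. The point at 99% of the stretch of the path in which the bonds change has an electronic energy at B3LYP-D3(BJ)/ma-def2-SVP (with p functions on hydrogen) in a conductor-like polarizable continuum model of water of 19.2 kcal/mol below the minimum at the reactant end of the path, with 1.50 Å for C4-N5 (bond order 0.88), 2.19 Å for C4-C2 (0.04), 3.16 Å for N5-Br8 (0.01). The point at 99% of that stretch is not the path's end: its energy stands 17.4 kcal/mol above the minimum at the product end of the path. The step has a reaction energy of -36.6 kcal/mol between the minima at the two ends of the path, in electronic energy at B3LYP-D3(BJ)/ma-def2-SVP (with p functions on hydrogen) in a conductor-like polarizable continuum model of water.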